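Read off the structures in `COc1cc([C@@]2(C)[C@@H]3[C@@H](C)CCC[C@@H]3C=C[C@@H]2C)oc(=O)c1[CH:8]=[O:2].CC1=C(C)N(C)[C:3]N1C.CO>>COc1cc([C@@]2(C)[C@@H]3[C@@H](C)CCC[C@@H]3C=C[C@@H]2C)oc(=O)c1[C@H:8]([O-:2])[c:3]1n(C)c(C)c(C)[n+]1C.CO`, the formyl carbon C8 carries one hydrogen and a double bond to O2, and it is attached to a ring carbon standing between the methoxy-bearing carbon and the ring carbonyl carbon of a six-membered ring with one ring oxygen. The carbene carbon C3 sits between two nitrogens, each bearing a methyl group, in a five-membered ring whose other two carbons also carry methyl groups. Methanol is drawn unchanged on both sides. In the product, C8-C3 is a new bond and C8-O2 becomes single; O2 carries a formal negative charge and the five-membered ring a formal positive charge.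

What happens here is an addition of an N-heterocyclic carbene to an aldehyde, with methanol beside the oxygen.

The forecaster reasoned that the ring methyl groups make the carbene a powerful nucleophile. The ring carbonyl should activate the aldehyde. The forecaster judged charge separation in the gas phase to be the main penalty. Methanol should offset it if its hydroxyl hydrogen moved toward O2. The forecaster assumed that methanol would be bound strongly to the carbene lone pair in the reactant minimum. Partial release of that contact should raise the barrier. The forecaster expected a fairly early transition state, with the forming bond clearly longer than the final single bond.

The computed saddle point shows C8-C3 of length 2.26 Å in the transition structure, beside C8-C3 at 1.53 Å at the path's product end. For the forming bond, the blind forecast of 2.15 Å for C8-C3 in the transition structure is 0.11 Å shorter than the calculated value. The bond orders are Wiberg's, from GFN2-xTB. The same structure has a bond order of 0.29 for C8-C3 at the transition state and a bond order of 1.66 for C8-O2.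

How high is the step? The scale is gas-phase electronic energy, from the reactant-side minimum; in that minimum the molecules lie together as a single complex. The origin of both energies and geometries is OrbMol v2, a neural network potential. The potential stands in for ωB97M-V with def2-TZVPD. A small network trained on similar steps at the potential's target DFT level corrected each electronic energy. The calculation shows a barrier that comes to 8.4 kcal/mol. The blind forecast of 7.0 kcal/mol for the barrier lies 1.4 kcal/mol under the calculated value. The step closes with a reaction energy that comes to -12.1 kcal/mol between the path's two minima, where the products lie together as one complex. Just one starting arrangement and conformer of the partners was followed. Not drawn is a hydrogen bond at all three points, from a hydroxyl hydrogen of the methanol to O2. The forecaster's assumption that methanol would be bound strongly to the carbene lone pair in the reactant minimum did not hold for this arrangement.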